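`N[c:2]1[cH:5][n:4][n:1][nH:9]1`

Five atoms, N9, C2, C5, N4 and N1, make up the ring in which every bond change of this step takes place, and at the saddle point these reacting atoms still form a ring of five. The reactant `N[c:2]1[cH:5][n:4][n:1][nH:9]1` carries an amino group on C2, a hydrogen on C5 and a hydrogen on N9. The step reads `N[c:2]1[cH:5][n:4][n:1][nH:9]1>>[N-:4]=[N+:1]=[NH:9].N[C:2]#[CH:5]`. Two ring bonds are cut: C2-N9 breaks, and C5-N4 breaks. The three nitrogen atoms N4, N1 and N9 leave as one fragment, `[N-]=[N+]=N`, and C2 and C5 stay joined in the other, `[CH:5]#[C:2]N`, which keeps the amino group. C2-C5, drawn as a ring bond in the reactant, is drawn as a triple bond in that product.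

The saddle point and the minima on both sides of it were optimised once; each further level enters as a single point on those structures. As to conventions, the level is B3LYP-D3(BJ)/def2-SVP in the gas phase and the energies are given in electronic energy, unless something else is named; a barrier is counted from the minimum at the reactant end of the path.

How does the height of this one saddle point depend on the level that evaluates it? What does the dispersion term contribute, and what follows from exchanging the level of the geometries for each of the two others?

The dispersion term comes up before the other levels: at B3LYP-D3(BJ)/def2-SVP, in electronic energy, the D3(BJ) dispersion term moves the barrier, counted from the minimum at the reactant end of the path, by 0.2 kcal/mol, which counts as about the same. For the next level the calculation finds that, in electronic energy in the gas phase, the change from B3LYP-D3(BJ)/def2-SVP to M06-2X/def2-TZVP//B3LYP-D3(BJ)/def2-SVP raises the barrier, counted from the minimum at the reactant end of the path, by 5.7 kcal/mol. For the remaining level, in electronic energy in the gas phase, the change from B3LYP-D3(BJ)/def2-SVP to ωB97M-V/def2-TZVP//B3LYP-D3(BJ)/def2-SVP raises the barrier, counted from the minimum at the reactant end of the path, by 6.4 kcal/mol.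

The barriers themselves are taken in the same order of levels. The starting value, for the level of the geometries, is a barrier in electronic energy above the minimum at the reactant end of the path at B3LYP-D3(BJ)/def2-SVP in the gas phase that comes to 86.8 kcal/mol. With the dispersion term left out, the cleavage of the two ring bonds has a barrier in electronic energy above the minimum at the reactant end of the path at B3LYP/def2-SVP//B3LYP-D3(BJ)/def2-SVP in the gas phase that comes to 86.6 kcal/mol. The single points at the next level yield a barrier in electronic energy above the minimum at the reactant end of the path at M06-2X/def2-TZVP//B3LYP-D3(BJ)/def2-SVP in the gas phase that comes to 92.5 kcal/mol. The final set of single points assigns the step a barrier in electronic energy above the minimum at the reactant end of the path at ωB97M-V/def2-TZVP//B3LYP-D3(BJ)/def2-SVP in the gas phase that comes to 93.2 kcal/mol.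

What do the four levels say about the energy separating the two ends of the path? The optimisation level itself returns a reaction energy of 64.2 kcal/mol in electronic energy between the minima at the two ends of the path at B3LYP-D3(BJ)/def2-SVP in the gas phase. Omitting the dispersion term leaves a reaction energy of 62.6 kcal/mol in electronic energy between the minima at the two ends of the path at B3LYP/def2-SVP//B3LYP-D3(BJ)/def2-SVP in the gas phase. Next stands a reaction energy of 62.6 kcal/mol in electronic energy between the minima at the two ends of the path at M06-2X/def2-TZVP//B3LYP-D3(BJ)/def2-SVP in the gas phase. The series closes with a reaction energy of 66.0 kcal/mol in electronic energy between the minima at the two ends of the path at ωB97M-V/def2-TZVP//B3LYP-D3(BJ)/def2-SVP in the gas phase.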